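The question is this: for the step `O=C1CC[N+:6](=[CH2:3])[N-:1]1.C[C:8]#[C:9]c1ccc(Cl)cc1>>C[C:8]1=[C:9](c2ccc(Cl)cc2)[CH2:3][N:6]2CCC(=O)[N:1]21`, how high is the barrier at each of four levels applied to one set of optimised structures, and what does each change of level do to it?

Two bonds have to be made, C3-C9 and N1-C8, and the drawing shows no bond broken outright. In the same step C3-N6 drops to a single bond, and C9-C8, triple on the left, stands as a ring double bond on the right. The step drawn here, read from left to right, is a 1,3-dipolar cycloaddition of an azomethine imine to an alkyne.

The first reactant is a five-membered ring of N1, N6, two methylene carbons and a carbonyl carbon. N6 carries the formal positive charge and is double-bonded to the methylene carbon C3 outside the ring, while N1 carries the formal negative charge and is bonded to the carbonyl carbon. The second reactant has a methyl group on C8 and a chlorophenyl group on C9. C3 is thus joined to the carbon with the chlorophenyl group, and N1 to the carbon with the methyl group. The nitrogen-nitrogen bond stays, so the product has two five-membered rings that share it.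

The saddle point and the minima on both sides were optimised at B3LYP-D3(BJ)/def2-SVP, and every other level is a single point on those geometries. What does each other level do to the barrier of this saddle point? How high is the barrier at each, and what reaction energy goes with it? Here the level is B3LYP-D3(BJ)/def2-SVP in the gas phase, energies are told in electronic energy and a barrier is measured from the separated molecules, save where something else is named.

Take first the level that keeps the basis set and has another functional: with B3LYP-D3(BJ)/def2-SVP as the reference, PBE0-D3(BJ)/def2-SVP//B3LYP-D3(BJ)/def2-SVP gives a barrier, counted from the separated molecules, that is 1.4 kcal/mol lower, in electronic energy in the gas phase. Now functional and basis set are both new: with B3LYP-D3(BJ)/def2-SVP as the reference, ωB97X-D/6-311+G(d,p)//B3LYP-D3(BJ)/def2-SVP gives a barrier, counted from the separated molecules, that is 4.3 kcal/mol higher, in electronic energy in the gas phase. The third level has that same functional with another basis set: with B3LYP-D3(BJ)/def2-SVP as the reference, ωB97X-D/def2-TZVP//B3LYP-D3(BJ)/def2-SVP gives a barrier, counted from the separated molecules, that is 6.6 kcal/mol higher, in electronic energy in the gas phase.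

Now the barriers themselves, in the same order. The calculation starts from a barrier of 6.3 kcal/mol at B3LYP-D3(BJ)/def2-SVP in the gas phase, in electronic energy, above the separated molecules. The first single point yields a barrier of 4.9 kcal/mol at PBE0-D3(BJ)/def2-SVP//B3LYP-D3(BJ)/def2-SVP in the gas phase, in electronic energy, above the separated molecules. The second yields a barrier of 10.6 kcal/mol at ωB97X-D/6-311+G(d,p)//B3LYP-D3(BJ)/def2-SVP in the gas phase, in electronic energy, above the separated molecules. The third yields a barrier of 12.9 kcal/mol at ωB97X-D/def2-TZVP//B3LYP-D3(BJ)/def2-SVP in the gas phase, in electronic energy, above the separated molecules.

What energy separates the two sides of the step at these levels? The optimised structures carry a -60.5 kcal/mol reaction energy at B3LYP-D3(BJ)/def2-SVP in the gas phase, in electronic energy, between the separate, relaxed molecules of the two sides. The first single point has a -69.5 kcal/mol reaction energy at PBE0-D3(BJ)/def2-SVP//B3LYP-D3(BJ)/def2-SVP in the gas phase, in electronic energy, between the separate, relaxed molecules of the two sides. The second has a -59.4 kcal/mol reaction energy at ωB97X-D/6-311+G(d,p)//B3LYP-D3(BJ)/def2-SVP in the gas phase, in electronic energy, between the separate, relaxed molecules of the two sides. The third has a -57.6 kcal/mol reaction energy at ωB97X-D/def2-TZVP//B3LYP-D3(BJ)/def2-SVP in the gas phase, in electronic energy, between the separate, relaxed molecules of the two sides.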